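How high is the barrier of this step, and what does its transition state look like?

Let us begin with what the forecaster could see, and what it could not. Every number of the calculation was hidden from it; it had the structures, the bonds that change, the level, the medium and the question. You can look at the same drawing, so take your time over it.

The step as drawn is `[BH3-:7][NH3+:6].CC(C)C[C:4](C(F)F)=[O:3]>>[BH2:7][NH2:6].CC(C)C[C@@H:4](C(F)F)[OH:3]`. The step drawn here, read from left to right, is a transfer of two hydrogens from an amine borane to a carbonyl group. Partner A is `[BH3-:7][NH3+:6]`, which bears N6, H6, B7 and H7, and partner B is `CC(C)C[C:4](=[O:3])C(F)F`, which bears O3 and C4.

Read the labels slowly. In partner A, N6 holds H6, B7 holds H7, and B7 is joined to N6. In partner B, C4 is double-bonded to O3 and carries a difluoromethyl group and an isobutyl group. Two bonds form, H6-O3 and H7-C4, and two break, H6-N6 and B7-H7. The C4-O3 bond drops to a single bond.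

From here the forecaster started on the barrier. The forecaster reasoned that the two fluorines would draw electron density away and make C4 more electrophilic than the carbon of a plain dialkyl ketone. It expected the attack of H7 on C4 to be easier for that reason. It thought that the oxygen would be somewhat less basic, and that this would slightly slow the transfer of H6. The forecaster judged that the fluorinated group would count for more, and it expected a barrier below that of a plain dialkyl ketone. It reasoned that bringing two molecules together would add an entropic cost to the free energy, and that this cost would push its estimate back up.

Then it turned to the geometry. The forecaster expected the hydride motion to run ahead of the proton motion. It pictured B7-H7 as strongly stretched and H6 as still largely bonded to N6. It expected H6-O3 to be the longer of the two distances it named. The forecaster concluded that the advanced hydride transfer and the lagging proton transfer would average out to a central transition state.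

Now to the calculation: what follows is free energy (harmonic, 1 M) at ωB97M-V/def2-TZVP on geometries from B3LYP-D3(BJ)/def2-SVP in the gas phase wherever nothing else is named, with each barrier counted from the separated molecules. Over the whole step the calculation gives a reaction energy in free energy (harmonic, 1 M) between the separate, relaxed molecules of the two sides at ωB97M-V/def2-TZVP//B3LYP-D3(BJ)/def2-SVP in the gas phase that comes to -23.6 kcal/mol. The climb itself is a barrier in free energy (harmonic, 1 M) above the separated molecules at ωB97M-V/def2-TZVP//B3LYP-D3(BJ)/def2-SVP in the gas phase that comes to 12.8 kcal/mol. The blind forecast of 25.0 kcal/mol for the barrier in free energy (harmonic, 1 M) above the separated molecules at ωB97M-V/def2-TZVP//B3LYP-D3(BJ)/def2-SVP in the gas phase lies 12.2 kcal/mol over the calculated value.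

Next come the bonds, and for those we need one convention: by bond order is meant the Wiberg bond order in the IAO basis, by charge the IAO charge, at B3LYP-D3(BJ)/def2-SVP. Which pair of frontier orbitals lies closer? The gap from the HOMO of partner A to the LUMO of partner B at B3LYP-D3(BJ)/def2-SVP, 6.1 eV, is smaller than the gap from the HOMO of partner B to the LUMO of partner A at B3LYP-D3(BJ)/def2-SVP, 7.4 eV. Across the two molecules the calculation finds that partner A has given up 0.28 e of charge at the transition state, and partner B has taken up 0.28 e of charge at the transition state. On boron the path has -0.34 e on B7 at the reactant end of the path and -0.16 e on B7 at the transition state. On the carbonyl oxygen it has -0.39 e on O3 at the reactant end of the path and -0.55 e on O3 at the transition state.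

Now look at the distances, beginning with boron and its hydrogen. Here the path has B7-H7 measuring 1.23 Å at the reactant end of the path and B7-H7 measuring 1.36 Å at the transition state. The forecast of 1.40 Å for B7-H7 is 0.04 Å longer than the calculated value and counts as a hit. For the oxygen and its new hydrogen, the path has H6-O3 measuring 0.97 Å at the product end of the path and H6-O3 measuring 1.41 Å at the transition state. The forecast of 1.55 Å for H6-O3 is 0.14 Å longer than the calculated value. The other two bonds on our list appear in the optimised structure as H7-C4 measuring 1.40 Å and H6-N6 measuring 1.13 Å. The two bonds between the heavier atoms show C4-O3 with a bond order of 1.38 and B7-N6 with a bond order of 0.90.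

That leaves your second question, how far each change has come. B7-H7 stands at 46% of its change in bond order, and H7-C4 stands at 43% of its change in bond order. H6-O3 stands at 28% of its change in bond order, and H6-N6 stands at 27% of its change in bond order. At the transition state, B7-H7 is further along than H6-N6. On average the four forming and breaking bonds stand at 36% of their change in bond order at the transition state. The blind forecast that the transition state would be central does not hold: the transition state is early.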